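A: In `O=[S:8]1(=O)[CH2:6][C:3](c2ccc(F)cc2)=[C:5](C(F)(F)F)[CH2:9]1>>O=[S:8]=O.Fc1ccc([C:3](=[CH2:6])[C:5](C(F)(F)F)=[CH2:9])cc1` two bonds have to break, C6-S8 and C9-S8. No bond to a new partner has to be made. S8 leaves with its two oxygens, and the five-membered ring opens.

B: What happens in the carbon chain that stays behind?

A: C6-C3 rises to a double bond, C5-C9 rises to a double bond, and C3-C5 drops to a single bond. C3 carries the fluorophenyl group and C5 the trifluoromethyl group.

B: What do we call the step?

A: The step drawn here, read from left to right, is a cheletropic loss of sulfur dioxide from a 3-sulfolene to a diene.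

B: Where do the structures come from?

A: The saddle point and the minima on both sides were optimised at B3LYP-D3(BJ)/def2-SVP. Every other level here is a single point on those geometries.

B: Then two questions are open. How high is the barrier, and how far does the number differ from level to level?

A: Energies are given in electronic energy at B3LYP-D3(BJ)/def2-SVP in the gas phase, unless something else is named, and a barrier is counted from the reactant at its lowest located minimum. The calculation gives a barrier in electronic energy above the reactant at its lowest located minimum at B3LYP-D3(BJ)/def2-SVP in the gas phase that comes to 20.3 kcal/mol.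

B: And what separates the two sides of the step, with sulfur dioxide and the diene apart from each other?

A: For that we have a reaction energy of 8.0 kcal/mol in electronic energy between the separate, relaxed molecules of the two sides at B3LYP-D3(BJ)/def2-SVP in the gas phase.

B: Take PBE0-D3(BJ)/def2-SVP next. What does the saddle point cost there?

A: On those geometries the calculation returns a barrier in electronic energy above the reactant at its lowest located minimum at PBE0-D3(BJ)/def2-SVP//B3LYP-D3(BJ)/def2-SVP in the gas phase that comes to 27.8 kcal/mol. For the whole step it returns a reaction energy of 19.3 kcal/mol in electronic energy between the separate, relaxed molecules of the two sides at PBE0-D3(BJ)/def2-SVP//B3LYP-D3(BJ)/def2-SVP in the gas phase. In electronic energy in the gas phase, the change from B3LYP-D3(BJ)/def2-SVP to PBE0-D3(BJ)/def2-SVP//B3LYP-D3(BJ)/def2-SVP raises the barrier, counted from the reactant at its lowest located minimum, by 7.6 kcal/mol.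

B: Now keep that name and change the basis set: what does PBE0-D3(BJ)/def2-TZVP give?

A: Here the saddle point stands at a barrier in electronic energy above the reactant at its lowest located minimum at PBE0-D3(BJ)/def2-TZVP//B3LYP-D3(BJ)/def2-SVP in the gas phase that comes to 33.9 kcal/mol. The two sides are separated by a reaction energy of 24.8 kcal/mol in electronic energy between the separate, relaxed molecules of the two sides at PBE0-D3(BJ)/def2-TZVP//B3LYP-D3(BJ)/def2-SVP in the gas phase. In electronic energy in the gas phase, the change from B3LYP-D3(BJ)/def2-SVP to PBE0-D3(BJ)/def2-TZVP//B3LYP-D3(BJ)/def2-SVP raises the barrier, counted from the reactant at its lowest located minimum, by 13.6 kcal/mol.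

B: On to another functional. What comes from M06-2X/def2-TZVP?

A: On the same geometries we get a barrier in electronic energy above the reactant at its lowest located minimum at M06-2X/def2-TZVP//B3LYP-D3(BJ)/def2-SVP in the gas phase that comes to 32.5 kcal/mol. For the step as a whole we get a reaction energy of 15.3 kcal/mol in electronic energy between the separate, relaxed molecules of the two sides at M06-2X/def2-TZVP//B3LYP-D3(BJ)/def2-SVP in the gas phase. In electronic energy in the gas phase, the change from B3LYP-D3(BJ)/def2-SVP to M06-2X/def2-TZVP//B3LYP-D3(BJ)/def2-SVP raises the barrier, counted from the reactant at its lowest located minimum, by 12.3 kcal/mol.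

B: And the remaining one, ωB97X-D/def2-TZVP?

A: There the computed saddle point stands at a barrier in electronic energy above the reactant at its lowest located minimum at ωB97X-D/def2-TZVP//B3LYP-D3(BJ)/def2-SVP in the gas phase that comes to 35.4 kcal/mol. Between the two sides lies a reaction energy of 17.1 kcal/mol in electronic energy between the separate, relaxed molecules of the two sides at ωB97X-D/def2-TZVP//B3LYP-D3(BJ)/def2-SVP in the gas phase. In electronic energy in the gas phase, the change from B3LYP-D3(BJ)/def2-SVP to ωB97X-D/def2-TZVP//B3LYP-D3(BJ)/def2-SVP raises the barrier, counted from the reactant at its lowest located minimum, by 15.1 kcal/mol.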